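I begin with what the forecaster had. It saw the structures, the bonds that change, the level and the medium. It saw no number of the calculation, neither an energy nor a length. So I put the drawing down as it saw it: `c12-c3n(c(c4[CH:3]=[C:2]([O:1][CH2:9][CH:5]=[CH2:7])[C@@](CC)(O)c4c3)=O)Cc2cc2c(n1)cc(c(c2)F)Cl>>c12cc3n(c(=O)c1[C@@H:3]([CH2:7][CH:5]=[CH2:9])[C:2]([C@]2(O)CC)=[O:1])Cc1cc2cc(c(Cl)cc2nc1-3)F`.

As drawn, the step is the Claisen rearrangement of an allyl enol ether.

I read the drawing myself. O1 sits on C2 and carries the allyl unit through C9. C5 and C7 complete that unit, with C7 as its terminal carbon. The enol double bond lies in a five-membered ring fused to the pyridone ring. C3 bears one hydrogen. The ring carbon next to C2 bears the hydroxyl and ethyl groups. C7-C3 forms and C9-O1 breaks. C2-C3 becomes a single bond, and O1-C2 turns into a double bond. In the allyl unit, C7-C5 falls to a single bond, and C5-C9 turns into a double bond. In the product C2 is a ketone carbon, and C3 carries the allyl unit through C7.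

Now the forecaster's reasoning. The forecaster reasoned that the pyridone ring and its carbonyl group would delocalize the character developing at C3 and C2. It thought this would help the transition state. It reasoned that the five-membered ring would gain some relief as C3 and C2 rehybridized, though it was mistaken about C2, which is trigonal in both reactant and product. Against that, it argued that the reactant would lose conjugation between its enol double bond and the pyridone ring. It also thought C3 would be a somewhat hindered carbon. The forecaster concluded that the helpful effects would be the stronger. For the lengths, the forecaster expected bond breaking to outpace bond making. It pictured C9-O1 stretched and C7-C3 long.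

Now I turn to the calculation. A neural network potential named OrbMol v2 provided the structures and energies. Values are gas-phase electronic energy, measured from the reactant-side minimum.

I take the height of the step. The calculation arrives at a barrier of 27.6 kcal/mol. The blind forecast of 27.0 kcal/mol for the barrier lies 0.6 kcal/mol under the calculated value. The path was traced from one starting conformer.

Next comes the balance of the step, which has a reaction energy of -19.3 kcal/mol between the minima at either end.

I move to the bonds at the transition state. Bond orders are Wiberg values, taken from GFN2-xTB. The two bonds of the drawing that form and break appear as C7-C3 with a bond order of 0.27 at the transition state and C9-O1 with a bond order of 0.39. Inside the enol unit I note C2-C3 with a bond order of 1.38 and O1-C2 with a bond order of 1.43. The allyl unit has C5-C9 with a bond order of 1.39 and C7-C5 with a bond order of 1.56.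

Last come the distances. For the new carbon-carbon bond I note C7-C3 of length 1.54 Å at the product end. The computed saddle point shows C7-C3 measuring 2.29 Å in the transition structure. The forecast of 2.30 Å for C7-C3 is 0.01 Å longer than the calculated value.

I do the same for the carbon-oxygen bond, with C9-O1 of length 1.43 Å at the reactant end. Beside it I set C9-O1 at 1.94 Å in the transition structure. The guess of 1.95 Å for C9-O1 is 0.01 Å longer than the calculated value. The potential was built to copy ωB97M-V with def2-TZVPD. A correction fitted to DFT on like steps lowered the energy of the saddle point by three tenths of a kcal/mol.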